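In `COC(=O)C[C:8]#[C:1][CH2:5][O:6][S@@:4](=O)c1ccccc1>>COC(=O)C[C:8](=[C:1]=[CH2:5])[S:4](=O)(c1ccccc1)=[O:6]` the bond to be made is C8-S4 and the bond to be broken is C5-O6. As drawn, from left to right, this step is a [2,3] rearrangement of a propargyl sulfinate to an allenyl sulfone. The reactant is a methyl ester with an alkyne in its carbon chain. The ester carbonyl carbon is joined to a methylene group, and that methylene group stands on C8, one end of the C8-C1 triple bond. At the other end of that triple bond, C1 carries C5, a methylene carbon that bears two hydrogens and O6. O6 links C5 to S4, which is a stereocentre as drawn. S4 bears three groups: O6, a phenyl ring and a doubly bonded oxygen. The reacting chain therefore runs C8, C1, C5, O6, S4, with sulfur at one end and the alkyne carbon C8 at the other. At the saddle point these reacting atoms form a ring of five atoms. New in the product `[CH2:5]=[C:1]=[C:8](CC(=O)OC)[S:4](=O)(=[O:6])c1ccccc1` is the C8-S4 bond, which places sulfur directly on the carbon skeleton. C8-C1 is a double bond there, where the reactant has a triple bond. C1-C5 rises to a double bond, and O6-S4 rises to a double bond. C5 is now the terminal methylene of an allene, and C8 bears sulfur and the methylene group of the ester arm. S4 now bears C8, the phenyl ring and two doubly bonded oxygens, one of them O6. Geometries from B3LYP-D3(BJ)/def2-SVP; on them electronic energies in the gas phase, barriers from the reactant at its lowest located minimum. This step's barrier reads 30.6 kcal/mol at B3LYP-D3(BJ)/def2-SVP and 26.5 kcal/mol at ωB97M-V/def2-TZVP, a move by -4.1 kcal/mol. In its class the 85 steps computed alike have a median move of -4.6 kcal/mol; the middle eight tenths reach from -6.4 kcal/mol to +0.5 kcal/mol: this step lies inside that span. The allowance is larger than the size of the class's median move, -4.6 kcal/mol, and carries more weight; for a next step computed alike, put the ωB97M-V/def2-TZVP barrier at the B3LYP-D3(BJ)/def2-SVP barrier plus the class's median, allowance 5.1 kcal/mol: no fewer than eight of ten counted steps lay within the allowance. By themselves this step's two barriers differ by 4.1 kcal/mol; the sum with the median, 26.0 kcal/mol, is 0.5 kcal/mol off, within the allowance. This step is one of the 85 steps counted.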